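`C[C:5](C)=[S+:4][O-:8].c1coc([C:9]#[CH:7])n1>>C[C:5]1(C)[S:4][O:8][CH:7]=[C:9]1c1ncco1`

`N#CC[C:5](CC#N)=[S+:4][O-:8].c1coc([C:9]#[CH:7])n1>>N#CC[C:5]1(CC#N)[S:4][O:8][CH:7]=[C:9]1c1ncco1`

One class holds both reactions shown: taken from left to right as drawn, either one is a 1,3-dipolar cycloaddition of a sulfine (a thiocarbonyl oxide) to an alkyne.

The single change between the two reactions lies on C5: two methyl groups in the methyl member, two cyanomethyl groups in the cyanomethyl member. On the left-hand side of each reaction stand two molecules. One is the sulfine: C5 is double-bonded to S4, S4 bears a positive formal charge, and O8, single-bonded to S4, bears a negative one. The other, common to both members, is an alkyne: C7, which carries a hydrogen, is triply bonded to C9, and C9 is attached to an oxazole ring. On the right-hand side of each reaction stands one uncharged molecule, with a five-membered ring of C5, S4, O8, C7 and C9, and the oxazole ring on C9. The right-hand side has two bonds that the left-hand side lacks, C5-C9 and O8-C7. No bond among these atoms is gone: C5-S4, double on the left-hand side, is single on the right-hand side, and C9-C7, triple on the left-hand side, is double on the right-hand side. The changed groups stand on C5 on both sides, directly on an atom whose bonds change. In the cyanomethyl member each group joins C5 through a methylene carbon, and the cyano group stands on that carbon, one atom away from C5 and outside the ring on the right-hand side.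

What is compared throughout is the reaction energy at B3LYP-D3(BJ)/def2-SVP in the gas phase; lower means further towards the negative; at 1.0 kcal/mol or less apart, two reaction energies are too close to call; reactants and products keep the structures optimised at B3LYP-D3(BJ)/def2-SVP, where their harmonic frequencies are computed as well; a reaction energy is, for both members, the difference between the separate, relaxed molecules of the two sides, left-hand side subtracted from right-hand side; a molecule's zero-point-corrected energy takes in, beside the electronic energy, the energy that its harmonic vibrations keep at absolute zero. In electronic energy, -66.5 kcal/mol is computed as the reaction energy of the methyl member, -73.6 kcal/mol as that of the cyanomethyl member; the difference comes to 7.1 kcal/mol, and the lower value belongs to the cyanomethyl member. The methyl member has a reaction energy of -62.0 kcal/mol in the zero-point-corrected energy, the cyanomethyl member one of -69.4 kcal/mol; the difference comes to 7.4 kcal/mol, and the lower value belongs to the cyanomethyl member. The difference, the cyanomethyl member's reaction energy less the methyl member's, is itself a reaction energy: that of a formal exchange, the cyanomethyl member's reaction run forwards and the methyl member's run backwards. As the kind of energy changes, the methyl member's reaction energy shifts by +4.5 kcal/mol, the cyanomethyl member's by +4.2 kcal/mol; the difference between the two changes by 0.3 kcal/mol, from -7.1 kcal/mol to -7.4 kcal/mol. For this class the count runs over 566 pairs, which draw on 461 reactions: by size, reaction energies shift by 4.3 kcal/mol in the median and differences change by 0.2 kcal/mol; eight in ten differences change by no more than 0.3 kcal/mol; a lower member is named in electronic energy in 435 pairs; in the zero-point-corrected energy that member stays lower in 422, gives way in none, and the call is too close in 13; this pair was itself counted. Looking ahead to the next pair of this class, take the difference in the zero-point-corrected energy to be its value in electronic energy: within 0.3 kcal/mol of that value eight times out of ten; the lower member stays the lower in 422 of 435 pairs that can be ranked; one reaction energy alone shifts by 4.3 kcal/mol in the median, at least double the 0.2 kcal/mol of a difference; agreement between the two settings is counted; the accuracy of the harmonic treatment is a separate matter. For this pair the rule is off by 0.3 kcal/mol, a miss within the 0.3 kcal/mol that covers eight pairs in ten; the ranking is the same both times: the cyanomethyl member lies lower in electronic energy and in the zero-point-corrected energy.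

How often such an estimate holds was counted on some computed cases of the class; for further cases it may hold less often.

Oxidised sulfur needs a larger basis than def2-SVP. B3LYP-D3(BJ)/def2-SVP puts the electronic reaction energies too low: on the same geometries ωB97M-V/def2-TZVP gives -54.4 kcal/mol for the methyl member and -61.5 kcal/mol for the cyanomethyl member.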